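Start with the ring of five reacting atoms at the saddle point: which atoms stand in it? Take the step as drawn: `CC[C:5]#[N+:8][N-:2]C.CCC[C:4]#[N:7]>>CCC[c:4]1[n:2](C)[n:8][c:5](CC)[n:7]1`. As drawn, from left to right, this step is a 1,3-dipolar cycloaddition of a nitrile imine to a nitrile.

The ring at the saddle point holds C5, N8 and N2 of one molecule, and C4 and N7 of the other. What is the nitrile imine, `CC[C:5]#[N+:8][N-:2]C`? It has a chain of three atoms. C5 carries an ethyl group and is triply bonded to N8, which bears the formal plus charge. N8 is singly bonded to N2, which bears the formal minus charge and a methyl group. The nitrile, `CCC[C:4]#[N:7]`, has a propyl group on C4, and C4 is triply bonded to N7. Which bonds must form? Two: C5-N7 joins one end of the chain to the nitrogen of the nitrile, and N2-C4 joins the other end to its carbon. C5-N8 and N7-C4, triple on the left of the arrow, are ring bonds on the right. In the product, `CCC[c:4]1[n:7][c:5](CC)[n:8][n:2]1C`, a closed ring of five atoms is new: C4 now bears N2, N7 and the propyl group, C5 bears N7, N8 and the ethyl group, and N2 bears C4, N8 and the methyl group.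

In this class two molecules meet at the saddle point; level, geometries and harmonic frequencies: B3LYP-D3(BJ)/def2-SVP, gas phase; both barriers count from the separated molecules. The energy that vibrations keep at absolute zero, the zero-point energy, differs between starting point and saddle point: that difference is added to the electronic barrier. For this step the calculation gives 3.7 kcal/mol in electronic energy and 4.5 kcal/mol with zero-point energy: its correction is +0.8 kcal/mol. 39 steps counted for the class: a median correction of +0.8 kcal/mol, four in five between +0.5 kcal/mol and +1.3 kcal/mol; this step's correction lies inside that range. An estimate for a further step of the class: its electronic barrier and 0.8 kcal/mol on top, give or take 0.5 kcal/mol; at least four counted steps in five bear that out. 3.7 kcal/mol plus 0.8 kcal/mol makes 4.5 kcal/mol; computed: 4.5 kcal/mol; the gap, 0.0 kcal/mol, lies inside the margin.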